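Student: How close can somebody come to the transition state of this step with only the drawn structures to go on?

Let us begin with what the forecaster had and what it lacked. It had the two drawn molecules, the product, the list of bonds that change, and the method and medium in which the answer would be given. It had no energy, no length and no bond order from the calculation. To fix the names, partner A is `O=[C:9]1[NH:1][CH:5]1O`, which bears N1, C5, H1 and C9, and partner B is `[O:6]=[C:7](O)O`, which bears O6 and C7. In partner A the atoms N1, C5 and C9 make up a small ring, with a carbonyl oxygen on C9, a hydroxyl group on C5 and H1 on N1. The whole step is `O[C:7](O)=[O:6].O=[C:9]1[NH:1][CH:5]1O>>O=[C:9]=[N:1][CH:5](O)[C:7](O)(O)[OH:6]`. Reading it off the drawing, C5-C9 breaks and the ring opens, N1-H1 breaks, O6-H1 forms, and C7-C5 forms as the new carbon-carbon bond.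

Now the reasoning toward the barrier. The forecaster reasoned that the new bond C7-C5 should govern the cost. It reasoned that C5 would have to take on carbanion-like character as the ring bond gives way, and that C7 would have to give up its double bond to O6. In the forecaster's view neither the nitrogen lone pair nor the hydroxyl group on C5 would help much. The opening of the ring and the transfer of the proton were expected to give something back. The forecaster concluded that paying for a carbon-carbon bond and a carbon-oxygen double bond in one cyclic arrangement should still be costly. For the look of the transition state, the forecaster assumed that the proton would move as part of the same motion, and it expected a central transition state with H1 about midway between N1 and O6.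

We turn to the calculation, geometry first. In the optimised saddle point the reacting atoms form a ring of six atoms. For the bond from which the proton departs, the reactant end has an N1-H1 distance of 1.03 Å at the reactant end of the path, and the saddle point has an N1-H1 distance of 1.05 Å at the transition state. The forecast of 1.22 Å for N1-H1 came out 0.17 Å too long. On the receiving side the same structure shows an O6-H1 distance of 1.76 Å. As for that contact, the forecast of 1.30 Å for O6-H1 came out 0.46 Å too short. The two carbon-carbon bonds come next: the saddle point has a C5-C9 distance of 2.05 Å and a C7-C5 distance of 2.46 Å.

How far has each bond come? A word on the measure: the bond orders are of Wiberg's kind, in the IAO basis, at B3LYP-D3(BJ)/def2-SVP. For the ring bond, C5-C9 stands at 61% of its change in bond order at the transition state, and for the new carbon-carbon bond, C7-C5 stands at 21% of its change in bond order. For the proton's two bonds, N1-H1 stands at 9% of its change in bond order, and O6-H1 stands at 5% of its change in bond order. Over the whole set, on average the four forming and breaking bonds stand at 24% of their change in bond order. On the position of the saddle point, the blind forecast that the transition state would be central does not hold: the transition state is early.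

Finally the height. One convention covers the energies: what follows is electronic energy at ωB97M-V/def2-TZVP on geometries from B3LYP-D3(BJ)/def2-SVP in the gas phase wherever nothing else is named, with each barrier counted from the complex of the two partners. The climb comes out as a 47.0 kcal/mol barrier in electronic energy above the complex of the two partners at ωB97M-V/def2-TZVP//B3LYP-D3(BJ)/def2-SVP in the gas phase. The blind forecast of 45.0 kcal/mol for the barrier in electronic energy above the complex of the two partners at ωB97M-V/def2-TZVP//B3LYP-D3(BJ)/def2-SVP in the gas phase came out 2.0 kcal/mol too low, which counts as a hit.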